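What changes in this molecule when it gives up acetylene, and which groups sit around the bonds involved?

Start with the drawing, and with the groups on and beside the reacting atoms: `N#C[C:2]1=[C:7](c2ccc(F)cc2)[C@H:4]2O[C@@H:8]1[CH:6]=[CH:9]2>>N#C[c:2]1[c:7](-c2ccc(F)cc2)[cH:4]o[cH:8]1.[CH:9]#[CH:6]`. As drawn, from left to right, this step is a retro-Diels-Alder loss of an alkyne from a 7-oxanorbornadiene to a furan.

In the reactant, `N#C[C:2]1=[C:7](c2ccc(F)cc2)[C@@H:4]2[CH:9]=[CH:6][C@H:8]1O2`, the two bridgehead carbons are C4 and C8. Each bridgehead carries one hydrogen, and an oxygen bridge links the two. C7, next to C4, carries a phenyl ring with fluorine in the para position. C2, next to C8, carries the cyano group. C6 and C9 carry one hydrogen each and no other substituent. The atoms C4, C7, C2, C8, C6 and C9 make up a six-membered carbon ring, and the oxygen spans it from C4 to C8. That ring holds two double bonds, C7-C2 and C6-C9, on opposite sides.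

Two bonds break: C4-C9 and C8-C6. Their loss frees the pair C6 and C9 as acetylene, `[CH:9]#[CH:6]`, a separate molecule. C6-C9 rises to a triple bond. The other product, `N#C[c:2]1[cH:8]o[cH:4][c:7]1-c1ccc(F)cc1`, is the furan, a five-membered ring of C4, C7, C2, C8 and the oxygen. In the drawing with localised double bonds, C4-C7 rises to a double bond and C2-C8 rises to a double bond. C7-C2 drops to a single bond. No new bond joins two atoms that stood apart in the reactant.

The geometries come from B3LYP-D3(BJ)/def2-SVP and stay the same at both levels; all energies are electronic energies in the gas phase; reaction energies are differences between the separate, relaxed molecules of the two sides. From B3LYP/def2-SVP to B3LYP-D3(BJ)/def2-SVP this step's reaction energy goes from 14.0 kcal/mol to 19.9 kcal/mol: the reaction energy shifts by +5.9 kcal/mol. Over 242 counted steps of this class, the shift has its median at +7.0 kcal/mol; +5.5 kcal/mol to +10.2 kcal/mol holds eight of ten; this step, one of those counted, lies inside that span. For a further step in this class, the reaction energy at B3LYP-D3(BJ)/def2-SVP is estimated as the one at B3LYP/def2-SVP plus 7.0 kcal/mol, with a margin of 3.2 kcal/mol, as far as that span reaches from the median; it is the shift's spread that the margin measures: how near either level comes to the true value is another matter. On this step: 14.0 kcal/mol plus 7.0 kcal/mol gives 21.0 kcal/mol; the value computed at B3LYP-D3(BJ)/def2-SVP is 19.9 kcal/mol; the difference, 1.1 kcal/mol, is inside the margin.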